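`COC(=O)C[C:5]#[N+:9][S-:4].c1cc([C:3]#[CH:8])co1>>COC(=O)C[c:5]1[n:9][s:4][cH:8][c:3]1-c1ccoc1`

`COC(=O)C[C:5]#[N+:9][S-:4].FC(F)(F)[C:3]#[CH:8]>>COC(=O)C[c:5]1[n:9][s:4][cH:8][c:3]1C(F)(F)F`

The two reactions drawn here belong to one class: read from left to right, each is a 1,3-dipolar cycloaddition of a nitrile sulfide to an alkyne.

One group separates the two structures: the substituent on C3 of the alkyne is a furan ring in the 3-furyl member and a trifluoromethyl group in the trifluoromethyl member. The furan ring is joined to C3 through a ring carbon that is not bonded to the ring oxygen. The trifluoromethyl group is joined to C3 through a carbon bearing three fluorines. Each alkyne is terminal, with a hydrogen on C8. The other reactant is the same molecule in both cases, a nitrile sulfide carrying a methyl ester. Its reacting chain runs C5, N9, S4, with a triple bond drawn between C5 and N9, a formal plus charge on N9 and a formal minus charge on S4. A methylene group links C5 to the ester carbonyl.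

In both reactions two bonds form, C5-C3 and S4-C8, and no bond breaks. C5-N9 and C3-C8, each drawn as a triple bond in the reactants, stay on as ring bonds in the product. The varied group sits directly on a reacting atom, C3, which is one end of the new bond C5-C3. Each product is an isothiazole, a five-membered ring running C5, N9, S4, C8, C3 and back to C5, with the ester side chain on C5.

No lower barrier is named where the two lie within 1.0 kcal/mol; a barrier means, for both members, the height above the separated molecules; the numbers compared are electronic energies in the gas phase; one set of geometries, from B3LYP-D3(BJ)/def2-SVP, serves both levels.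

The barriers at M06-2X/def2-TZVP are 10.8 kcal/mol for the 3-furyl member and 6.9 kcal/mol for the trifluoromethyl member: the two lie 3.9 kcal/mol apart, and the trifluoromethyl member has the lower barrier.

At ωB97M-V/def2-TZVP, the 3-furyl member has a barrier of 9.0 kcal/mol and the trifluoromethyl member one of 5.5 kcal/mol; the gap is 3.5 kcal/mol, and the lower barrier is the trifluoromethyl member's.

The barriers move by -1.8 kcal/mol for the 3-furyl member and by -1.4 kcal/mol for the trifluoromethyl member between M06-2X/def2-TZVP and ωB97M-V/def2-TZVP; the gap, the trifluoromethyl member's barrier less the 3-furyl member's, goes from -3.9 kcal/mol to -3.5 kcal/mol: a move of 0.4 kcal/mol.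

Across 363 counted pairs of 281 reactions in this class, a single barrier moves by a median of 1.9 kcal/mol, the gap of a pair by a median of 0.1 kcal/mol, signs left aside; eight of ten gaps stay within 0.4 kcal/mol; counted over the 131 pairs whose gap is called at M06-2X/def2-TZVP: the same order at ωB97M-V/def2-TZVP in 108, the other order in none, too close to call in 23; the count takes in this pair too.

For a further pair of this class, the gap at M06-2X/def2-TZVP stands for the gap at ωB97M-V/def2-TZVP, give or take 0.4 kcal/mol in eight cases of ten; a barrier by itself moves by 1.9 kcal/mol in the median, at least twice as far as a gap (0.1 kcal/mol); these numbers leave aside how near either level comes to the truth.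

Worked on this pair: a move of 0.4 kcal/mol, within the allowance of 0.4 kcal/mol; and the order stands: the lower barrier is the trifluoromethyl member's at M06-2X/def2-TZVP and at ωB97M-V/def2-TZVP.

How often such an estimate holds was counted on some computed cases of the class; for further cases it may hold less often.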